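The bonds to make and to unmake are named here by atom label on this drawing: `CC(=O)[CH:6]=[N+:1]=[N-:8].C[C:9]([N+](=O)[O-])=[CH2:2]>>CC(=O)[C@H:6]1[N:1]=[N:8][CH2:2][C@@:9]1(C)[N+](=O)[O-]`. As drawn, from left to right, this step is a 1,3-dipolar cycloaddition of a diazo compound to an alkene.

One partner is a diazo ketone, `CC(=O)[CH:6]=[N+:1]=[N-:8]`. Its C6 carries one hydrogen and an acetyl group and is bonded to N1, which is bonded in turn to the end nitrogen, N8. As drawn, N1 bears the positive formal charge and N8 the negative one. The other partner is a nitroalkene, `[CH2:2]=[C:9](C)[N+](=O)[O-]`. Its C9 carries a methyl group and a nitro group, and its double bond runs to C2, a methylene end with two hydrogens.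

Two bonds form, and each joins one molecule to the other. C6-C9 is a new carbon-carbon bond, from the carbon of the diazo unit to the substituted alkene carbon. N8-C2 is a new bond from the end nitrogen to the methylene end. C6-N1 drops to a single bond, and C9-C2 drops to a single bond. N1-N8 is drawn as a double bond on both sides of the arrow. Every atom on the left appears again on the right, and the acetyl and nitro groups are drawn the same on both sides.

What is new in the product is a five-membered ring of C6, N1, N8, C2 and C9, with the formal charges gone. The acetyl group and the nitro group now stand on neighbouring ring carbons, and C6 and C9 are each drawn with a defined configuration.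

On geometries from B3LYP-D3(BJ)/def2-SVP throughout: electronic energies in the gas phase, with barriers from the separated molecules. This step's barrier reads 13.2 kcal/mol at B3LYP-D3(BJ)/def2-SVP and 17.5 kcal/mol at B3LYP-D3(BJ)/def2-TZVP, a move by +4.3 kcal/mol. Its class, 633 steps computed alike, has a median of +2.9 kcal/mol for that change, with eight of ten from +2.1 kcal/mol to +4.3 kcal/mol: this step lies at the upper edge of that span. What to allow for on a next step of this class computed alike: 1.4 kcal/mol around the barrier at B3LYP-D3(BJ)/def2-SVP with the class's median added, as in eight of ten or more of these steps. Held against this step: the sum, 16.1 kcal/mol, lies 1.4 kcal/mol from the barrier at B3LYP-D3(BJ)/def2-TZVP, 17.5 kcal/mol: inside the allowance.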